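Start with what the forecaster could see, and what it could not. It had the two drawn structures, the list of bonds that change, and the method; it had no energy, no length and no bond order. You are in the same position for a moment, so look at the reactant `C=[C:8](/[N:6]=[CH:1]/C)[CH:2]=O` yourself. C8 carries a terminal methylene group, the formyl carbon C2, and the imine nitrogen N6. N6 is doubly bonded to C1, and C1 bears a methyl group. Now look at the product `C=[C:8]1[N:6]([CH:2]=O)[CH:1]1C`. C8, N6 and C1 sit in a three-membered ring, the methylene group stays outside the ring on C8, and the formyl group stands on nitrogen.

Which bonds have to move? C8-C1 forms and closes the ring. C2-N6 forms, and C8-C2 breaks, so the formyl group passes from carbon to nitrogen. C1-N6 drops to a single bond.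

How did the forecaster go on from there? The forecaster reasoned that both parts of the change would be costly. It pictured the formyl carbon bridging C8 and N6 on its way across. It thought that the imine would have to bend until C1 reaches C8, and that the conjugation of the unsaturated chain would be lost in the small ring. The forecaster judged that the nitrogen lone pair and the carbonyl group would ease the transfer somewhat, but that nothing would make up for the cost of the ring. The forecaster concluded that the product should lie well above the reactant, and that the transition state should therefore be late. It expected the new C8-C1 bond to be fairly far along, and it expected C8-C2 to be stretched yet still intact, since the formyl carbon was thought to stay bridged. For the barrier it expected a very difficult thermal rearrangement.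

Now the calculation, beginning with the geometry. At the saddle point the reacting atoms form a ring of four atoms, and the structure has a single imaginary frequency of 527i cm-1. How close has C1 come to C8? The optimised structure shows C8-C1 measuring 1.70 Å at the transition state, against C8-C1 measuring 1.47 Å at the product end of the path. On this distance, the blind forecast of 2.05 Å for C8-C1 at the transition state was 0.35 Å too long. What about the bond that has to go? You find C8-C2 measuring 1.50 Å at the reactant end of the path and C8-C2 measuring 1.58 Å at the transition state. The forecast of 1.95 Å for C8-C2 was 0.37 Å too long. The third bond of the set completes the geometry, with C2-N6 measuring 1.74 Å.

How far has each bond come? A word on the yardstick: bond orders are Wiberg bond orders in the IAO basis and charges are IAO charges, at B3LYP-D3(BJ)/def2-SVP. By that yardstick, C8-C1 stands at 63% of its change in bond order at the transition state, and C2-N6 stands at 46% of its change in bond order. For the breaking bond, C8-C2 stands at 28% of its change in bond order. Over the set, the three forming and breaking bonds have made 45% of their change in bond order on average. As for where the saddle point lies on the path, the blind forecast that the transition state would be late does not hold: the transition state is central.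

How high is the climb? The convention comes in here: energies are given in electronic energy at M06-2X/def2-TZVP//B3LYP-D3(BJ)/def2-SVP in the gas phase, unless something else is named, and a barrier is counted from the minimum at the reactant end of the path. The two ends of the path are separated by a reaction energy in electronic energy between the minima at the two ends of the path at M06-2X/def2-TZVP//B3LYP-D3(BJ)/def2-SVP in the gas phase that comes to 11.8 kcal/mol. For the climb itself the calculation gives a barrier in electronic energy above the minimum at the reactant end of the path at M06-2X/def2-TZVP//B3LYP-D3(BJ)/def2-SVP in the gas phase that comes to 81.0 kcal/mol. Set against that number, the blind forecast of 62.0 kcal/mol for the barrier in electronic energy above the minimum at the reactant end of the path at M06-2X/def2-TZVP//B3LYP-D3(BJ)/def2-SVP in the gas phase was 19.0 kcal/mol too low.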